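How high is the climb in `C[S:4]CC1CCC1.C[CH:6](C)[Cl:3]>>C[S@+:4](CC1CCC1)[CH:6](C)C.[Cl-:3]`, and what does its transition state look like?

Good question, and the best way in is to read the drawing as a forecaster did who had only the structures and no numbers. The forecaster thought at once that the sulfur would come in at C6 from the side opposite the chlorine.

Let us first be clear about what we are looking at. As drawn, from left to right, this step is a bimolecular alkylation of a sulfide by an alkyl halide to a sulfonium salt. Partner A is `C[S:4]CC1CCC1`, which bears S4, and partner B is `C[CH:6](C)[Cl:3]`, which bears Cl3 and C6.

Now look at what each partner carries. S4 bears a methyl group and a cyclobutylmethyl group. That second group ends in a ring of four carbons. C6 bears two methyl groups, one hydrogen and Cl3. Two changes have to happen in this step: S4-C6 forms and C6-Cl3 breaks.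

From these structures the forecaster went on to the height of the climb. It reasoned that partner A would be a reasonable attacker but not a strong one. It reasoned that the two methyl groups on C6 would make the approach to that carbon harder. The forecaster thought that those methyl groups would have to flatten at the transition state at some cost. The forecaster judged that chloride would be a moderate leaving group. The forecaster concluded that these factors would put the barrier at one definite figure.

The same reading was carried over to the geometry. The forecaster reasoned that the carbon-chlorine bond would be stretched well beyond its normal length. It reasoned that the sulfur-carbon bond would still be long at that point, with a large sulfur and a neutral attacker. The forecaster judged that the transition state would be central, with the two bonds balanced overall.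

Now let us go through the calculation patiently, one question at a time, and begin with the energy. Barriers are counted from the separated molecules; the geometries were optimised in that medium too; unless something else is named they are given in electronic energy, in a conductor-like polarizable continuum model of acetonitrile, at ωB97M-V/def2-TZVP//B3LYP-D3(BJ)/ma-def2-SVP (with p functions on hydrogen).

For this step the calculation gives a barrier in electronic energy above the separated molecules at ωB97M-V/def2-TZVP//B3LYP-D3(BJ)/ma-def2-SVP (with p functions on hydrogen) in a conductor-like polarizable continuum model of acetonitrile that comes to 22.7 kcal/mol. The blind forecast of 26.0 kcal/mol for the barrier in electronic energy above the separated molecules at ωB97M-V/def2-TZVP//B3LYP-D3(BJ)/ma-def2-SVP (with p functions on hydrogen) in a conductor-like polarizable continuum model of acetonitrile was 3.3 kcal/mol too high.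

You will also want to know how the two sides of the reaction compare. Here the calculation arrives at a reaction energy in electronic energy between the separate, relaxed molecules of the two sides at ωB97M-V/def2-TZVP//B3LYP-D3(BJ)/ma-def2-SVP (with p functions on hydrogen) in a conductor-like polarizable continuum model of acetonitrile that comes to -0.3 kcal/mol.

Next, the geometry, and we can start with the bond that breaks. In the optimised path we meet a C6-Cl3 distance of 1.87 Å at the reactant end of the path, and then a C6-Cl3 distance of 2.53 Å at the transition state. The forecast of 2.32 Å for C6-Cl3 was 0.21 Å too short.

Turn now to the bond that forms. The saddle point has an S4-C6 distance of 2.67 Å. The forecast of 2.42 Å for S4-C6 was 0.25 Å too short. For comparison, the path ends with an S4-C6 distance of 1.86 Å at the product end of the path. The three reacting atoms at the saddle point make an angle S4-C6-Cl3 of 152° at the transition state.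

You can also compare the frontier orbitals of the two separate partners. The calculation places the HOMO of partner A at -6.2 eV at B3LYP-D3(BJ)/ma-def2-SVP (with p functions on hydrogen) and the LUMO of partner B at 0.1 eV at B3LYP-D3(BJ)/ma-def2-SVP (with p functions on hydrogen). The gap from the HOMO of partner B to the LUMO of partner A at B3LYP-D3(BJ)/ma-def2-SVP (with p functions on hydrogen), 8.5 eV, is larger than the gap from the HOMO of partner A to the LUMO of partner B at B3LYP-D3(BJ)/ma-def2-SVP (with p functions on hydrogen), 6.3 eV.

Next come the electrons. The bond orders are of Wiberg's kind, in the IAO basis and the charges are IAO charges, at B3LYP-D3(BJ)/ma-def2-SVP (with p functions on hydrogen). On the sulfur, the path opens with a charge of 0.03 e on S4 at the reactant end of the path and arrives at a charge of 0.19 e on S4 at the transition state. The carbon between the two bonds has a charge of -0.02 e on C6 at the reactant end of the path and then a charge of 0.12 e on C6 at the transition state. The chlorine goes from a charge of -0.22 e on Cl3 at the reactant end of the path to a charge of -0.73 e on Cl3 at the transition state. Counted by whole molecules, partner A has given up 0.23 e of charge at the transition state, and partner B has taken up 0.23 e of charge at the transition state.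

That leaves the last part of your question, the look of the transition state. The saddle point carries an S4-C6 bond order of 0.28 at the transition state and a C6-Cl3 bond order of 0.34. S4-C6 has covered 31% of the way to its product bond order, and C6-Cl3 has covered 63% of the way to its product bond order. On average the two forming and breaking bonds stand at 47% of their change in bond order, and the calculation adds a synchronicity of 0.65 at the transition state. The path has a single stage. As for where the saddle point stands on that path, the blind forecast that the transition state would be central holds: this is a central transition state.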